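`c1c(OCCCc2ccccc2)c2[c:3]([O-:7])c([N+](=O)[O-])c(oc2cc1)=O.[CH3:9][Br:1]`

The bonds to settle are O7-C9 and C9-Br1, in the reaction `c1c(OCCCc2ccccc2)c2[c:3]([O-:7])c([N+](=O)[O-])c(oc2cc1)=O.[CH3:9][Br:1]>>c1(oc2cccc(OCCCc3ccccc3)c2[c:3]([O:7][CH3:9])c1[N+](=O)[O-])=O.[Br-:1]`. O7-C9 forms and C9-Br1 breaks. The change drawn is a displacement of halide from an alkyl halide by an aryloxide.

What surrounds the reacting atoms? O7 carries a formal negative charge and is bonded to C3, a member of a six-membered ring that also holds a ring oxygen and a carbonyl group. One ring neighbour of C3 bears a nitro group. The other is a fusion carbon shared with a benzene ring, and the benzene carbon next to that fusion carbon bears a three-carbon ether chain with a phenyl ring on it. C9 is a methyl carbon, with three hydrogens and Br1 as its neighbours. In the products, O7 is a neutral ether oxygen between C3 and C9, and Br1 is a bromide ion.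

How long are the two bonds on the two sides of the step? The calculation yields a C9-Br1 length of 1.95 Å in the path's first minimum and O7-C9 at 1.45 Å at the path's end.

And at the saddle point between them? The optimised structure has 1.87 Å for O7-C9 and 2.54 Å for C9-Br1 at the saddle.

The next question concerns bonding, and for it, Wiberg bond orders and charges stem from GFN2-xTB. How much bond do these two pairs of atoms have at the transition state? The computed values are a bond order of 0.44 for O7-C9 in the transition structure and a bond order of 0.44 for C9-Br1.

What of C3-O7, the bond that joins O7 to the ring? The same structure has a bond order of 1.37 for C3-O7.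

Which partner gives electrons? Here the substrate has given up charge at the transition state, and the bromomethane has taken up charge at the transition state.

How high is the step? A neural network potential named OrbMol v2 produced energies and geometries. For this question, values are gas-phase free energy (low modes after Grimme, 1 atm and 298 K), counted from the partners' complex, except where stated. For the methyl transfer from Br1 to O7, the energy comes out as a 22.4 kcal/mol barrier. The path was traced from one starting conformer. The potential was trained to match ωB97M-V in def2-TZVPD.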